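The reactant side holds one molecule, `C=[C:7](C)[C:6](=[O:9])/[CH:2]=[N:5]/N`: an isopropenyl group bonded to a ketone carbonyl carbon, which in turn carries a hydrazone unit whose imine nitrogen bears an amino group. The product `C=[C:7](C)[N:5](N)[CH:2]=[C:6]=[O:9]` is drawn with a ketene end and with the isopropenyl group on nitrogen. Read from the two drawings, C7-N5 forms and C6-C7 breaks.

In the order reactant end of the path, transition state, product end, the bonds that change have these Wiberg orders (IAO basis, at B3LYP-D3(BJ)/def2-SVP): C7-N5 0.00, 0.52, 1.09; C6-C7 1.00, 0.47, 0.01; C6-C2 1.06, 1.48, 1.67; C6-O9 1.75, 1.81, 2.07; C2-N5 1.73, 1.11, 1.00. A synchronicity of 1 would mean that the bonds that form or break (C7-N5 and C6-C7) have all gone through the same share of their change in bond order at the transition state; it is 0.94, and the bonds that only change their order are not counted in it.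

In e, and once more in the order reactant end of the path, transition state, product end, the labelled atoms bear these IAO charges, at B3LYP-D3(BJ)/def2-SVP: C7 -0.03, 0.00, 0.11; C6 0.33, 0.33, 0.44; C2 -0.10, -0.26, -0.25; N5 -0.12, -0.07, -0.09; O9 -0.43, -0.37, -0.26. C2 is the methine carbon of the hydrazone, placed between the carbonyl carbon C6 and the imine nitrogen N5, and in the product drawing it is the carbon of the ketene that carries the hydrogen atom. In the calculation, the largest shift toward negative charge among the labelled atoms on the way to the transition state is C2's: 0.16 e. About half of the shift in charge on the labelled atoms is done by the transition state. Two of the changing bonds end at this methine carbon, one to the carbonyl carbon and one to the nitrogen. Added up over the changing bonds that end at one atom, the Wiberg orders at the reactant end of the path, at the transition state and at the product end come to: C2 (C6-C2 and C2-N5): 2.79, 2.59, 2.67, at the transition state neither lowest nor highest by as much as 0.10.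

The migrating isopropenyl carbon C7 leaves the carbonyl carbon for the nitrogen within a single step, and four of the labelled atoms form a ring at the transition state, with the carbonyl oxygen O9 outside that ring. For this passage the calculation gives a barrier in electronic energy above the minimum at the reactant end of the path at ωB97M-V/def2-TZVP//B3LYP-D3(BJ)/def2-SVP in the gas phase that comes to 82.5 kcal/mol.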